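The bonds that have to change in `O=[C:7]1[CH:4]=[C:2](F)[C@@H:3]1F>>O=[C:7]=[CH:4]/[C:2](F)=[CH:3]/F` are C7-C3, C7-C4, C2-C3 and C4-C2. One of them breaks, C7-C3, and no bond forms between atoms that were apart in the reactant. The reactant is a four-membered ring of C7, C4, C2 and C3. C7 carries the carbonyl oxygen, C4 carries a hydrogen, C2 carries a fluorine and shares the ring double bond with C4, and C3 is the one saturated ring carbon, a stereocentre with one hydrogen and one fluorine. C7-C3 is the ring bond between the carbonyl carbon and that saturated carbon. Cutting it opens the ring, and the four carbons then stand in a chain: C7, C4, C2, C3. The remaining three bonds are the ones that redistribute along this chain. C7-C4 rises to a double bond, so C7 carries two double bonds, one to oxygen and one to C4, which is the ketene unit of the product. C4-C2 drops to a single bond, and C2-C3 rises to a double bond, so the chain ends in a carbon-carbon double bond with a fluorine on each of its carbons. C3 is no stereocentre in the product; as drawn, its fluorine stands trans to C4 across C2-C3. No atom leaves or joins: the oxygen stays on C7, the fluorines stay on C2 and C3, and the hydrogens stay on C4 and C3, so the product is an isomer of the reactant. The question for the calculation is how high the saddle point between these two structures stands.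

Each number in a solvent rests on single points at the gas-phase geometries, in electronic energy at B3LYP-D3(BJ)/def2-SVP, and is set against the gas phase; the barrier is counted from the minimum at the reactant end of the path; up to 0.5 kcal/mol counts as about the same. For this step the calculation gives a barrier of 20.5 kcal/mol in the gas phase. For acetonitrile, the conductor-like model raises the barrier by 1.8 kcal/mol; SMD raises it by 2.6 kcal/mol. For toluene, the conductor-like model raises the barrier by 1.0 kcal/mol; SMD raises it by 1.8 kcal/mol. Acetonitrile leaves the barrier 0.8 kcal/mol above where toluene leaves it, both in the conductor-like model. The charges are IAO charges. The labelled atoms are the carbons C7, C4, C2 and C3 as drawn, and at them C7-C3 breaks, C7-C4 and C2-C3 rise to double bonds, and C4-C2 drops to a single bond. At the transition state the labelled atoms bear about as much charge, signs aside, as at the reactant end of the path. Of every 100 steps computed alike whose labelled atoms bear about as much charge, signs aside, at the transition state, acetonitrile in the conductor-like model lowers the barrier in 51, leaves it about the same in 33 and raises it in 16: this step is one of the 16 with the higher barrier; in SMD acetonitrile raises this step's barrier.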